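The groups around the reacting atoms can be read off the drawing: `N#C[C:5]1=[CH:4][C@H:11]2[CH2:8][CH2:1][C@@H:3]1[C:10]([N+](=O)[O-])=[C:9]2C(F)(F)F>>N#C[c:5]1[cH:3][c:10]([N+](=O)[O-])[c:9](C(F)(F)F)[cH:11][cH:4]1.[CH2:1]=[CH2:8]`. On the left, the methylene carbons C1 and C8 bridge the ring carbons C3 and C11. C3 is bonded to C5, which bears the cyano group, and to C10, which bears the nitro group. C11 is bonded to C4, which bears only hydrogen, and to C9, which bears the trifluoromethyl group.

What leaves, and what stays? C3-C1 and C11-C8 break, and C1-C8 rises to a double bond. C1 and C8 leave as ethylene. The six-membered ring left behind is the arene on the right. The step drawn here, read from left to right, is a retro-Diels-Alder loss of an alkene from a bicyclooctadiene to an arene.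

What should such a step cost? The forecaster reasoned that trading two single bonds for one new double bond and a completed ring would cost energy. It reasoned that the new arene ring should repay more than that cost. The forecaster expected the nitro, trifluoromethyl and cyano groups to push the balance further. The forecaster concluded that the reaction would release energy overall. The forecaster argued that two single bonds had to stretch before the ring's stabilisation became available. It reasoned that the electron-poor ring would ease the climb somewhat.

How high is the climb? Unless something else is named, barriers are counted from the reactant at its lowest located minimum and given in electronic energy, in the gas phase, at ωB97M-V/def2-TZVP//B3LYP-D3(BJ)/def2-SVP. The calculation places this step at a 35.5 kcal/mol barrier at ωB97M-V/def2-TZVP//B3LYP-D3(BJ)/def2-SVP in the gas phase, in electronic energy, above the reactant at its lowest located minimum. The blind forecast of 31.0 kcal/mol for the barrier in electronic energy above the reactant at its lowest located minimum at ωB97M-V/def2-TZVP//B3LYP-D3(BJ)/def2-SVP in the gas phase came out 4.5 kcal/mol too low.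

Does that number stay put when the level changes? Side by side, the barrier in electronic energy above the reactant at its lowest located minimum in the gas phase, always with the saddle point and the minima on both sides as optimised at B3LYP-D3(BJ)/def2-SVP, comes to 29.0 kcal/mol at B3LYP-D3(BJ)/def2-SVP, 30.1 kcal/mol at B3LYP/6-31G(d), 32.7 kcal/mol at M06-2X/6-311+G(d,p), 32.1 kcal/mol at M06-2X/def2-TZVP and 35.5 kcal/mol at ωB97M-V/def2-TZVP. Three shifts can be read against the level of the geometries. Set against B3LYP-D3(BJ)/def2-SVP, B3LYP/6-31G(d)//B3LYP-D3(BJ)/def2-SVP raises the barrier, counted from the reactant at its lowest located minimum, by 1.1 kcal/mol; both barriers are in electronic energy in the gas phase. Next, set against B3LYP-D3(BJ)/def2-SVP, M06-2X/6-311+G(d,p)//B3LYP-D3(BJ)/def2-SVP raises the barrier, counted from the reactant at its lowest located minimum, by 3.7 kcal/mol; both barriers are in electronic energy in the gas phase. Then, set against B3LYP-D3(BJ)/def2-SVP, M06-2X/def2-TZVP//B3LYP-D3(BJ)/def2-SVP raises the barrier, counted from the reactant at its lowest located minimum, by 3.1 kcal/mol; both barriers are in electronic energy in the gas phase.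

What does a surrounding medium do to the climb? At B3LYP-D3(BJ)/def2-SVP, in electronic energy, a conductor-like polarizable continuum model of acetonitrile in place of the gas phase moves the barrier, counted from the reactant at its lowest located minimum, by 0.1 kcal/mol: the two values count as about the same. Next, at B3LYP-D3(BJ)/def2-SVP, in electronic energy, the SMD (solvation model based on density) continuum model of acetonitrile in place of the gas phase moves the barrier, counted from the reactant at its lowest located minimum, by 0.6 kcal/mol: the two values count as about the same. A third case follows: at B3LYP-D3(BJ)/def2-SVP, in electronic energy, a conductor-like polarizable continuum model of toluene in place of the gas phase moves the barrier, counted from the reactant at its lowest located minimum, by 0.0 kcal/mol: the two values count as about the same. Finally, at B3LYP-D3(BJ)/def2-SVP, in electronic energy, the SMD (solvation model based on density) continuum model of toluene in place of the gas phase moves the barrier, counted from the reactant at its lowest located minimum, by 0.7 kcal/mol: the two values count as about the same.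

Where does the step lead? The path has a 4.0 kcal/mol reaction energy at ωB97M-V/def2-TZVP//B3LYP-D3(BJ)/def2-SVP in the gas phase, in electronic energy, between the minima at the two ends of the path. It also has a -0.6 kcal/mol reaction energy at B3LYP-D3(BJ)/def2-SVP in the gas phase, in electronic energy, between the minima at the two ends of the path. The step has an 8.2 kcal/mol reaction energy at ωB97M-V/def2-TZVP//B3LYP-D3(BJ)/def2-SVP in the gas phase, in electronic energy, between the separate, relaxed molecules of the two sides. The blind forecast of -8.0 kcal/mol for the reaction energy in electronic energy between the separate, relaxed molecules of the two sides at ωB97M-V/def2-TZVP//B3LYP-D3(BJ)/def2-SVP in the gas phase came out 16.2 kcal/mol too low.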